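`c1n[c:2](C2CC2)[n:6][n:1][cH:8]1.Clc1ccc([C:9]#[CH:7])cc1`

The bonds to make are C8-C9 and C2-C7, and the bonds to break are C8-N1 and N6-C2, in the step `c1n[c:2](C2CC2)[n:6][n:1][cH:8]1.Clc1ccc([C:9]#[CH:7])cc1>>Clc1ccc(-[c:9]2[cH:8]cn[c:2](C3CC3)[cH:7]2)cc1.[N:6]#[N:1]`. The starting ring has six members, with three nitrogens among them. N1 and N6 are bonded to each other and link C8 to C2 along one side of that ring. C2 carries the cyclopropyl group. Of the two alkyne carbons, C9 carries the chlorophenyl ring and C7 carries a hydrogen. So C8 joins the substituted alkyne carbon, C2 joins the terminal one, and N1 and N6 leave as dinitrogen. The new ring has six members as well, with one nitrogen left in it.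

What kind of step is this, and does the path stop anywhere between its two ends? As drawn, from left to right, this step is a Diels-Alder reaction of a triazine or pyridazine with an alkyne in which dinitrogen leaves in the same kinetic step. From the saddle point the path followed at this level leads down to the aromatic ring and dinitrogen and passes the bicyclic adduct's geometry without stopping at a minimum.

How high does the path climb above the starting molecules? The level here is ωB97M-V/def2-TZVP//B3LYP-D3(BJ)/def2-SVP in the gas phase and the kind of energy electronic energy, save where another is named; a barrier is measured from the separated molecules. The calculation finds a barrier above the separated molecules, in electronic energy at ωB97M-V/def2-TZVP//B3LYP-D3(BJ)/def2-SVP in the gas phase that comes to 24.1 kcal/mol.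

Does the same saddle point carry another number at another level? In the calculation, the barrier in electronic energy above the separated molecules in the gas phase, always with the saddle point and the minima on both sides as optimised at B3LYP-D3(BJ)/def2-SVP, comes to 21.2 kcal/mol at B3LYP-D3(BJ)/def2-SVP, 29.8 kcal/mol at B3LYP/6-31G(d), 21.9 kcal/mol at M06-2X/6-31G(d), 24.1 kcal/mol at ωB97X-D/def2-SVP and 24.1 kcal/mol at ωB97M-V/def2-TZVP.

Each entry can also be held against the one that belongs to the optimised geometries. From B3LYP-D3(BJ)/def2-SVP to B3LYP/6-31G(d)//B3LYP-D3(BJ)/def2-SVP the barrier, counted from the separated molecules, rises by 8.6 kcal/mol; both barriers are in electronic energy in the gas phase. Next, from B3LYP-D3(BJ)/def2-SVP to M06-2X/6-31G(d)//B3LYP-D3(BJ)/def2-SVP the barrier, counted from the separated molecules, moves by 0.7 kcal/mol, which counts as about the same; both barriers are in electronic energy in the gas phase. Then, from B3LYP-D3(BJ)/def2-SVP to ωB97X-D/def2-SVP//B3LYP-D3(BJ)/def2-SVP the barrier, counted from the separated molecules, rises by 2.9 kcal/mol; both barriers are in electronic energy in the gas phase.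

What does a surrounding continuum do to this barrier? Going from the gas phase to a conductor-like polarizable continuum model of acetonitrile at B3LYP-D3(BJ)/def2-SVP, in electronic energy, raises the barrier, counted from the separated molecules, by 1.5 kcal/mol, and going from the gas phase to the SMD (solvation model based on density) continuum model of acetonitrile at B3LYP-D3(BJ)/def2-SVP, in electronic energy, raises the barrier, counted from the separated molecules, by 2.6 kcal/mol. The other solvent gets the same two models. Going from the gas phase to a conductor-like polarizable continuum model of toluene at B3LYP-D3(BJ)/def2-SVP, in electronic energy, moves the barrier, counted from the separated molecules, by 0.8 kcal/mol, which counts as about the same, and going from the gas phase to the SMD (solvation model based on density) continuum model of toluene at B3LYP-D3(BJ)/def2-SVP, in electronic energy, raises the barrier, counted from the separated molecules, by 2.7 kcal/mol.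

Where does the step lead? The step has a -97.0 kcal/mol reaction energy between the minima at the two ends of the path, in electronic energy at ωB97M-V/def2-TZVP//B3LYP-D3(BJ)/def2-SVP in the gas phase. The same path shows a -93.3 kcal/mol reaction energy between the minima at the two ends of the path, in electronic energy at B3LYP-D3(BJ)/def2-SVP in the gas phase.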